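The structures come first: `COc1ccc([CH:9]=[N+:7]=[N-:5])cc1.FC(F)C[C:4]#[CH:2]>>COc1ccc([C@H:9]2[N:7]=[N:5][CH:2]=[C:4]2CC(F)F)cc1`. On C9 of the diazo compound sit one hydrogen and a para-methoxyphenyl ring, and N7 joins it to the terminal N5. On C4 of the alkyne sits a methylene that leads to a difluoromethyl end, while C2 carries only a hydrogen. The new bonds are C9-C4 and N5-C2, and with them a ring of five atoms closes. C9-N7 drops to a single bond, and C4-C2 drops to a double bond. The product keeps C9 as a tetrahedral ring carbon bearing the aryl group.

The step drawn here, read from left to right, is a 1,3-dipolar cycloaddition of a diazo compound to an alkyne.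

How high should the climb be, and how far down should the step lead? The forecaster reasoned that the alkyne was unactivated apart from a remote inductive pull. It reasoned that conjugation with the electron-rich ring stabilised the diazo compound. That conjugation was expected to push the barrier up somewhat. For the energy of the whole step, the forecaster reasoned that two pi bonds were traded for two new sigma bonds. It expected the product to keep a nitrogen-nitrogen double bond and a carbon-carbon double bond. The loss of aryl conjugation at C9 was expected to temper that gain.

How high is the barrier, then? Energies are given in electronic energy at ωB97M-V/def2-TZVP//B3LYP-D3(BJ)/def2-SVP in the gas phase and a barrier is counted from the separated molecules, unless something else is named. The calculation arrives at a 14.8 kcal/mol barrier at ωB97M-V/def2-TZVP//B3LYP-D3(BJ)/def2-SVP in the gas phase, in electronic energy, above the separated molecules. The blind forecast of 14.0 kcal/mol for the barrier in electronic energy above the separated molecules at ωB97M-V/def2-TZVP//B3LYP-D3(BJ)/def2-SVP in the gas phase was 0.8 kcal/mol too low, which counts as a hit.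

What happens to that number when the kind of energy changes? With zero-point energy the step shows a 15.7 kcal/mol barrier at ωB97M-V/def2-TZVP//B3LYP-D3(BJ)/def2-SVP in the gas phase, in electronic energy with zero-point energy, above the separated molecules. Enthalpy brings a 15.4 kcal/mol barrier at ωB97M-V/def2-TZVP//B3LYP-D3(BJ)/def2-SVP in the gas phase, in enthalpy, above the separated molecules. The free energy of activation is the free-energy difference between the saddle point and the separated molecules, the quantity that enters a rate constant. Free energy gives a 27.8 kcal/mol barrier at ωB97M-V/def2-TZVP//B3LYP-D3(BJ)/def2-SVP in the gas phase, in free energy (harmonic, 1 atm), above the separated molecules. Going from electronic energy to free energy (harmonic, 1 atm) at B3LYP-D3(BJ)/def2-SVP in the gas phase raises the barrier, counted from the separated molecules, by 13.0 kcal/mol. Next comes the treatment of low modes, which brings a 29.4 kcal/mol barrier at ωB97M-V/def2-TZVP//B3LYP-D3(BJ)/def2-SVP in the gas phase, in free energy (low modes after Grimme, 1 atm), above the separated molecules. The standard state remains. The harmonic treatment shows a 25.9 kcal/mol barrier at ωB97M-V/def2-TZVP//B3LYP-D3(BJ)/def2-SVP in the gas phase, in free energy (harmonic, 1 M), above the separated molecules. With low modes after Grimme the step shows a 27.5 kcal/mol barrier at ωB97M-V/def2-TZVP//B3LYP-D3(BJ)/def2-SVP in the gas phase, in free energy (low modes after Grimme, 1 M), above the separated molecules.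

Where does the step lead? The path ends with a reaction energy of -47.2 kcal/mol at ωB97M-V/def2-TZVP//B3LYP-D3(BJ)/def2-SVP in the gas phase, in electronic energy, between the minima at the two ends of the path. The same minima show a reaction energy of -41.3 kcal/mol at B3LYP-D3(BJ)/def2-SVP in the gas phase, in electronic energy, between the minima at the two ends of the path. The separate molecules give a reaction energy of -55.1 kcal/mol at ωB97M-V/def2-TZVP//B3LYP-D3(BJ)/def2-SVP in the gas phase, in electronic energy, between the separate, relaxed molecules of the two sides. The blind forecast of -50.0 kcal/mol for the reaction energy in electronic energy between the separate, relaxed molecules of the two sides at ωB97M-V/def2-TZVP//B3LYP-D3(BJ)/def2-SVP in the gas phase was 5.1 kcal/mol too high.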